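`c1ccc([N+:4](=[CH2:1])[O-:9])cc1.CO[CH:7]=[CH2:6]>>CO[C@H:7]1[CH2:1][N:4](c2ccccc2)[O:9][CH2:6]1`

`c1ccc([N+:4](=[CH2:1])[O-:9])cc1.C[CH:7]=[CH2:6]>>C[C@@H:7]1[CH2:1][N:4](c2ccccc2)[O:9][CH2:6]1`

As drawn, from left to right, either reaction is a 1,3-dipolar cycloaddition of a nitrone to an alkene.

The methoxy member and the methyl member start from the same nitrone. Its nitrogen, N4, carries the positive charge, a phenyl group and the negatively charged O9, and it is double-bonded to a plain methylene carbon, C1. Each reaction also uses a terminal alkene, with C6 as the methylene end and C7 as the substituted end. In the methoxy member the alkene is methyl vinyl ether; in the methyl member it is propene.

The bond changes are the same in both reactions. C1-C7 forms and O9-C6 forms. C1-N4 drops to a single bond, C7-C6 drops to a single bond, and no bond breaks as drawn.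

One group is changed. C7 carries a methoxy group, attached through its oxygen, in the methoxy member and a methyl group in the methyl member. The changed group therefore sits directly on an atom that gains a bond.

Each product is a saturated five-membered ring of O9, N4, C1, C7 and C6 with no formal charges. The phenyl group stays on N4, and C7 bears the methoxy or methyl group.

A barrier means, for both members, the height above the separated molecules; gaps of 1.0 kcal/mol or less are left uncalled; the geometries come from the gas phase for both media; all barriers here are electronic energies from one level, B3LYP-D3(BJ)/def2-SVP.

In the gas phase the calculation gives 9.8 kcal/mol for the methoxy member and 5.4 kcal/mol for the methyl member: the two lie 4.4 kcal/mol apart, and the methyl member has the lower barrier.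

In a conductor-like polarizable continuum model of acetonitrile one finds a barrier of 12.5 kcal/mol for the methoxy member and of 7.6 kcal/mol for the methyl member, a gap of 4.9 kcal/mol with the methyl member as the lower.

The methoxy member's barrier moves by +2.7 kcal/mol from the gas phase to the conductor-like model of acetonitrile, the methyl member's by +2.2 kcal/mol; taken as the methyl member's barrier less the methoxy member's, the gap is -4.4 kcal/mol in the gas phase and -4.9 kcal/mol in the conductor-like model of acetonitrile, a move of 0.5 kcal/mol.

Among 211 counted pairs that 286 reactions of the class form, the sizes of the moves have these medians: 3.0 kcal/mol for a barrier, 0.5 kcal/mol for a gap; for eight of ten gaps the move is 1.0 kcal/mol or less; where the gap is called in the gas phase, in 136 pairs, the order holds in the conductor-like model of acetonitrile in 115, turns in 2 and is too close to call in 19; this pair is among those counted.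

Should a further pair of this class come up, what the gap is in the gas phase serves as the estimate in the conductor-like model of acetonitrile, and eight of ten stay within 1.0 kcal/mol of that; a single barrier is another matter: its median move, 3.0 kcal/mol, is at least twice the gap's, 0.5 kcal/mol; none of these numbers says how accurate the continuum model is.

For this pair the gap's move is 0.5 kcal/mol: within the 1.0 kcal/mol that covers eight cases of ten; the methyl member has the lower barrier in the gas phase and in the conductor-like model of acetonitrile alike: the order holds.

How often such an estimate holds was counted on some computed cases of the class; for further cases it may hold less often.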